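`COC(=O)OC/[C:5]([CH2:6]OC(=O)OC)=[O+:1]/[O-:4]>>COC(=O)OC/[C:5](=[CH:6]/OC(=O)OC)[O:1][OH:4]`

`c1cc(C/[C:5](=[O+:1]/[O-:4])[CH2:6]c2ccncc2)ccn1>>c1cc(C/[C:5]([O:1][OH:4])=[CH:6]/c2ccncc2)ccn1`

Read from left to right, both reactions drawn here are of one class: each is a 1,4-shift of a hydrogen from the syn alkyl group of a carbonyl oxide to its end oxygen.

The change between the two structures is the group on C6 and on the other methylene carbon: a methoxycarbonyloxy group in the methoxycarbonyloxy member, a 4-pyridyl ring in the 4-pyridyl member. In the methoxycarbonyloxy member, an oxygen links C6 to a carbonyl carbon that also bears a methoxy group. In the 4-pyridyl member, C6 is joined directly to a pyridine ring, at the ring carbon across from the nitrogen.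

Each reactant is a carbonyl oxide. C5 is double-bonded to O1, O1 carries a formal plus charge, and the end oxygen O4 carries a formal minus charge. C5 also holds two methylene carbons. C6 is one of them, and H6 is one of its two hydrogens. The other methylene carbon bears the same group as C6 in each member, and none of its bonds changes in the drawing.

The bond changes are the same in both reactions. H6-O4 forms and H6-C6 breaks, C6-C5 rises to a double bond, and C5-O1 drops to a single bond. The changed group on C6 therefore sits on an atom that loses a bond, right next to C5.

Each product is a neutral vinyl hydroperoxide, with O1 bonded to C5 and O4, and the former H6 on O4.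

The kind of energy and the medium stay the same throughout: electronic energy, in the gas phase; both members' barriers are counted from the reactant at its lowest located minimum; each structure is the one optimised at B3LYP-D3(BJ)/def2-SVP, whatever the level of its energy; at 1.0 kcal/mol or less a gap counts as too close to call.

The methoxycarbonyloxy member comes to a barrier of 25.7 kcal/mol at B3LYP-D3(BJ)/def2-SVP, the 4-pyridyl member to one of 18.7 kcal/mol, a gap of 7.0 kcal/mol with the 4-pyridyl member as the lower.

The methoxycarbonyloxy member's barrier stands at 25.6 kcal/mol and the 4-pyridyl member's at 20.3 kcal/mol at B3LYP-D3(BJ)/def2-TZVP, a gap of 5.3 kcal/mol with the 4-pyridyl member as the lower.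

The methoxycarbonyloxy member's barrier moves by -0.1 kcal/mol from B3LYP-D3(BJ)/def2-SVP to B3LYP-D3(BJ)/def2-TZVP, the 4-pyridyl member's by +1.6 kcal/mol; with its sign, as the 4-pyridyl member's barrier less the methoxycarbonyloxy member's, the gap reads -7.0 kcal/mol and then -5.3 kcal/mol: a move of 1.7 kcal/mol.

Among 82 counted pairs that 38 reactions of the class form, a gap moves by 0.4 kcal/mol in the median where a barrier moves by 1.4 kcal/mol (sizes alone), and by 0.9 kcal/mol or less in eight pairs of ten; of the 54 pairs whose gap is called at B3LYP-D3(BJ)/def2-SVP, the order at B3LYP-D3(BJ)/def2-TZVP is the same in 51, the reverse in none and too close to call in 3; the count takes in this pair too.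

Where a further pair of the class comes in, what the gap is at B3LYP-D3(BJ)/def2-SVP serves as the estimate at B3LYP-D3(BJ)/def2-TZVP, and eight of ten stay within 0.9 kcal/mol of that; a barrier by itself moves by 1.4 kcal/mol in the median, at least twice as far as a gap (0.4 kcal/mol); none of these numbers says how accurate either level is.

Worked on this pair: a move of 1.7 kcal/mol, beyond the allowance of 0.9 kcal/mol; and the order stands: the lower barrier is the 4-pyridyl member's at B3LYP-D3(BJ)/def2-SVP and at B3LYP-D3(BJ)/def2-TZVP.

How often such an estimate holds was counted on some computed cases of the class; for further cases it may hold less often.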